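`C[N:5]=[C:6]=[N:7]c1ncco1.C[C:8](=[O:4])[OH:3]`

Look at what sits at the reacting atoms in the step as drawn: a methyl group on N5, an oxazole ring on N7 and a methyl group on C8: `C[N:5]=[C:6]=[N:7]c1ncco1.C[C:8](=[O:4])[OH:3]>>C/[N:5]=[C:6](/[NH:7]c1ncco1)[O:4][C:8](C)=[O:3]`. The step drawn here, read from left to right, is an addition of a carboxylic acid to a carbodiimide over a ring of six, giving the O-acylisourea.

What are the molecules on the left? You have two of them. The carbodiimide, `C[N:5]=[C:6]=[N:7]c1ncco1`, has C6 as its central carbon, double-bonded to both N5 and N7. The oxazole ring is bonded to N7 through the ring carbon that stands between the ring nitrogen and the ring oxygen. The acid, `C[C:8](=[O:4])[OH:3]`, is acetic acid: C8 carries the carbonyl oxygen O4 and the hydroxyl oxygen O3, and O3 carries H3.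

And on the right? You have a single molecule, `C/[N:5]=[C:6](/[NH:7]c1ncco1)[O:4][C:8](C)=[O:3]`, with an acetyl group joined through O4 to C6. Which bonds are new? N7-H3 forms, and C6-O4 forms. Which bond is gone? O3-H3 breaks: H3 belongs to the acid on the left and to N7 on the right.

What becomes of the multiple bonds? N7-C6 drops to a single bond. O4-C8 drops to a single bond as well, and C8-O3 rises to a double bond. The carbonyl oxygen of the product is O3, and the oxygen that links the acetyl group to C6 is O4.

The class is one in which two molecules become one; everything here is at B3LYP-D3(BJ)/def2-SVP in the gas phase, the geometries and harmonic frequencies too; both reaction energies are taken between the separate, relaxed molecules of the two sides, the reactant side's energy being taken off the product side's; 298.15 K, every species an ideal gas at 1 atm; the entropy term means minus the temperature times the entropy of the product side less that of the reactant side, so lost entropy shows as a plus. This step has an electronic reaction energy of -15.5 kcal/mol; in free energy it stands at -1.0 kcal/mol: a correction of +14.5 kcal/mol. The entropy term alone comes to +12.7 kcal/mol: the product is one molecule where two moved and turned freely, and that motion is now vibration; beside the entropy term stands +1.8 kcal/mol of zero-point energy and thermal enthalpy. Over all 30,148 computed steps in which two molecules become one, whatever their class, none larger than 28 non-hydrogen atoms, +18.1 kcal/mol is the median correction, and from +16.0 kcal/mol to +19.8 kcal/mol lie four in five; without a class to go by, the rule by the count of molecules gives the estimate: the electronic reaction energy plus 18.1 kcal/mol, with a margin of 2.1 kcal/mol. That margin comes from the classes counted, most of them cycloadditions, and does not hold for every class: many steps that join two molecules add only about 15 kcal/mol. For the 71 steps counted in this class alone the correction has a median of +15.3 kcal/mol and spans +14.6 kcal/mol to +16.4 kcal/mol in four cases of five; this step's own correction lies under that range. For a further step of the class: add 15.3 kcal/mol to its electronic reaction energy to obtain the one in free energy; margin 1.1 kcal/mol, that range's farthest reach from its median, which covers at least four in five of the counted steps; the two margins come from how far the corrections scatter; the error of the level itself is in neither. Here the rule by the count of molecules yields 2.6 kcal/mol and the calculation -1.0 kcal/mol: a gap of 3.6 kcal/mol, outside that rule's margin of 2.1 kcal/mol. With the class's median instead, -15.5 kcal/mol plus 15.3 kcal/mol makes -0.2 kcal/mol, 0.8 kcal/mol away from the computed -1.0 kcal/mol, inside the class's margin of 1.1 kcal/mol; here the class's rule comes nearer; a step beyond the end of the class's range that lies nearer the median can still lie inside the class's margin, which is that range's longer side.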